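Start with what the drawings show. The diene `Cl[C:4]1=[CH:6]C[CH:5]=[CH:2]1` is a five-membered ring with a chlorine on C4, one of the two inner carbons of the diene unit; its ends, C6 and C5, each carry a hydrogen and both are tied to the same ring methylene. The alkene partner `[CH2:9]=[C:7](F)C=O` has a fluorine and an aldehyde group on C7, while C9 is a plain methylene end. In the product `O=C[C@:7]1(F)[CH2:9][C@@H:6]2C[C@H:5]1[CH:2]=[C:4]2Cl` the bond C6-C9 forms and the bond C5-C7 forms. C6-C4 and C2-C5 drop to single bonds, C9-C7 drops to a single bond, and C4-C2 rises to a double bond that still bears the chlorine. The reacting atoms make a ring of six at the transition state, and the approach studied is the exo one, with the fluoroacrolein s-cis.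

How high is the climb to that saddle point, and which of the several ways of quoting it am I reading? A convention is needed before any value: unless something else is named, an energy here is an electronic energy at ωB97M-V/def2-TZVP on geometries from B3LYP-D3(BJ)/def2-SVP in the gas phase, and a barrier is counted from the separated molecules.

On that footing the calculation finds a barrier in electronic energy above the separated molecules at ωB97M-V/def2-TZVP//B3LYP-D3(BJ)/def2-SVP in the gas phase that comes to 11.4 kcal/mol. This is the bare starting figure, and the corrections are then taken one at a time. For the vibrational ground level, going from electronic energy to electronic energy with zero-point energy at B3LYP-D3(BJ)/def2-SVP in the gas phase raises the barrier, counted from the separated molecules, by 1.9 kcal/mol. Thermal terms come next, and here going from electronic energy to enthalpy at B3LYP-D3(BJ)/def2-SVP in the gas phase raises the barrier, counted from the separated molecules, by 1.2 kcal/mol.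

The free energy of activation is the difference in free energy between the transition state and the starting materials, and it is the quantity that enters a rate expression. For this step, going from electronic energy to free energy (harmonic, 1 atm) at B3LYP-D3(BJ)/def2-SVP in the gas phase raises the barrier, counted from the separated molecules, by 15.1 kcal/mol. The computed result is a barrier in free energy (harmonic, 1 atm) above the separated molecules at ωB97M-V/def2-TZVP//B3LYP-D3(BJ)/def2-SVP in the gas phase that comes to 26.5 kcal/mol.

What happens when the soft vibrations are handled differently? With that treatment the saddle point shows a barrier in free energy (low modes after Grimme, 1 atm) above the separated molecules at ωB97M-V/def2-TZVP//B3LYP-D3(BJ)/def2-SVP in the gas phase that comes to 26.9 kcal/mol.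

What remains is the choice of standard state. Keeping the Grimme treatment, one obtains a barrier in free energy (low modes after Grimme, 1 M) above the separated molecules at ωB97M-V/def2-TZVP//B3LYP-D3(BJ)/def2-SVP in the gas phase that comes to 25.0 kcal/mol. With the harmonic treatment, the same saddle point is quoted with a barrier in free energy (harmonic, 1 M) above the separated molecules at ωB97M-V/def2-TZVP//B3LYP-D3(BJ)/def2-SVP in the gas phase that comes to 24.6 kcal/mol.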